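Consider the reactant end of the path, where every bond of the two molecules still stands as drawn on the left of this scheme: `C[C:6]#[N+:1][S-:9].O=C/[CH:4]=[CH:3]/c1ccco1>>C[C:6]1=[N:1][S:9][C@@H:4](C=O)[C@@H:3]1c1ccco1`. As drawn, from left to right, this step is a 1,3-dipolar cycloaddition of a nitrile sulfide to an alkene.

One partner, `C[C:6]#[N+:1][S-:9]`, is built on a chain of three heavy atoms, C6, N1 and S9 in that sequence. C6 is joined to N1 by a triple bond, and N1 is joined to S9 by a single bond. The formal charges are drawn as plus on N1 and minus on S9. The chain's carbon end, C6, bears a methyl group as its one substituent, while the sulfur end, S9, bears nothing beyond its bond to N1.

The other partner, `O=C/[CH:4]=[CH:3]/c1ccco1`, offers the carbon-carbon double bond C3-C4, and each of these two carbons carries one hydrogen. C4 bears an aldehyde group. C3 bears a furan ring, attached through the ring carbon next to the ring oxygen. The aldehyde group and the furan ring are drawn trans across the double bond.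

Two bonds form in this step. C6-C3 forms between the methyl-bearing carbon of the chain and the furan-bearing alkene carbon. S9-C4 forms between the sulfur and the aldehyde-bearing alkene carbon. As drawn, no bond breaks outright, but two bonds lose one order each: C6-N1 drops to a double bond, and C3-C4 drops to a single bond. The formal charges on N1 and S9 are gone from the drawn product.

That product, `C[C:6]1=[N:1][S:9][C@@H:4](C=O)[C@@H:3]1c1ccco1`, contains a five-membered ring whose atoms run C6, N1, S9, C4, C3. C6 keeps its methyl group and N1 stays bonded to S9. C4 now holds S9, the aldehyde group and its hydrogen, and C3 holds C6, the furan ring and its hydrogen. Both C3 and C4 are drawn with a defined configuration. The aldehyde group and the furan ring themselves take no part in the list of changing bonds. In the transition state of this step, the aldehyde's carbonyl group is turned s-cis to the reacting double bond C3-C4.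

Energies are electronic, at B3LYP-D3(BJ)/def2-SVP in the gas phase, counted from the complex of the two partners; how far a bond has come means the share made of its change in Wiberg bond order between the path's two ends. 11.0 kcal/mol up to the saddle point, -25.3 kcal/mol from end to end of the path. At the saddle point C6-C3 measures 2.16 Å (bond order 0.33) and S9-C4 measures 2.66 Å (bond order 0.26). At the saddle point the two forming bonds have come 31% of their way on the mean; its class, 410 steps computed alike, has a median of 27%, with eight of ten from 22% to 32%: this step lies at the upper edge of that span. Cut in two at their median reaction energy, -33.6 kcal/mol, these steps part so: the more downhill half has its saddle points at a median of 26%, the other half at 29%: in this class the bonds have come less far at the saddle points of the more downhill steps; this step is of the less downhill half. Taken class by class, 87 classes computed alike: the classes' saddle points lie at a median of 27% in the third with the most downhill median reaction energies (-107.9 kcal/mol to -31.5 kcal/mol), 39% in the middle third, 51% in the third at the uphill end (-9.5 kcal/mol to +39.7 kcal/mol); this step's class, at -33.6 kcal/mol, belongs to the first third; for related steps textbooks know this direction, the more downhill the earlier the saddle point, as the Hammond postulate. With the geometries unchanged, a better level, ωB97M-V/def2-TZVP, gives this step a reaction energy of -37.3 kcal/mol. At ωB97M-V/def2-TZVP the median reaction energy for this step's class would be about -44 kcal/mol in place of -33.6 kcal/mol.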